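The forecaster could see the two structures and the bonds that change, and it could see no number from any calculation. The reaction as drawn is `CC(=O)O/[CH:5]=[CH:2]/[CH:6]=[CH:4]/C.C[C:3]#[C:9]C#N>>CC(=O)O[C@H:5]1[CH:2]=[CH:6][C@@H:4](C)[C:3](C)=[C:9]1C#N`. As drawn, from left to right, this step is a Diels-Alder reaction with an alkyne as the dienophile. Partner A is `C/[CH:4]=[CH:6]/[CH:2]=[CH:5]/OC(C)=O`, which bears C2, C4, C5 and C6, and partner B is `C[C:3]#[C:9]C#N`, which bears C3 and C9.

Walk along partner A. C5 carries the ester oxygen, C5 is joined to C2, C2 to C6, C6 to C4, and C4 carries a methyl. In partner B, C3 carries a methyl, C9 carries the cyano group, and a triple bond joins the two. Two bonds form, C4-C3 and C5-C9, and a six-membered ring closes in the product. In that ring C6-C2 rises to a double bond, C2-C5 and C4-C6 drop to single bonds, and C3-C9 is drawn as a double bond. The ester group on C5 and the cyano group on C9 end up side by side on the ring.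

From these drawings the forecaster reasoned that the two partners were electronically matched. The forecaster mistakenly argued that the oxygen would make C5 the most nucleophilic carbon of partner A; a donor on C5 in fact favours the far end of the diene, C4. It argued, also mistakenly, that the cyano group would make C9 the most electrophilic carbon of partner B; that group in fact makes C3 the electrophilic end of the alkyne. The forecaster concluded that the two new bonds should differ at the transition state. C5-C9 was expected to be the shorter one. The forecaster expected C4-C3 to be the longer one, with a methyl on each of its two carbons. The forecaster thought that the cyano group and the oxygen would help the barrier and that the methyl on C3 would add some cost. It judged that partner A would have reorganised only in part while the bonds were still long, and it concluded that the transition state would be early.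

At the saddle point the reacting atoms form a ring of six atoms. The path has a single stage. The optimised structure has a C4-C3 distance of 2.19 Å at the transition state, and the forecast of 2.55 Å for C4-C3 turned out 0.36 Å too long. That structure also shows a C5-C9 distance of 2.45 Å. The forecast of 2.05 Å for C5-C9 turned out 0.40 Å too short. The path ends with a C4-C3 distance of 1.51 Å at the product end of the path and a C5-C9 distance of 1.51 Å.

How far have the bonds come at the saddle point? Bond orders are Wiberg bond orders in the IAO basis and charges are IAO charges, at B3LYP-D3(BJ)/def2-SVP. The two new bonds carry a bond order of 0.35 for C4-C3 at the transition state and a bond order of 0.21 for C5-C9. Along the old chain of partner A the calculation has a bond order of 1.36 for C6-C2, a bond order of 1.47 for C4-C6 and a bond order of 1.50 for C2-C5, and the alkyne bond stands with a bond order of 2.28 for C3-C9. C4-C3 has made 35% of its change in bond order, and C5-C9 has made 21% of its change in bond order. The two forming bonds have made 28% of their change in bond order on average. On the look of the saddle point, the blind forecast that the transition state would be early holds: the transition state is early.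

For the energies that come next, the setting, unless another is named: electronic energy, ωB97M-V/def2-TZVP//B3LYP-D3(BJ)/def2-SVP, the gas phase, with a barrier measured from the separated molecules. The frontier orbitals are a good place to begin. Partner A has the HOMO of partner A at -6.0 eV at B3LYP-D3(BJ)/def2-SVP and the LUMO of partner A at -1.0 eV at B3LYP-D3(BJ)/def2-SVP. Partner B has the HOMO of partner B at -8.0 eV at B3LYP-D3(BJ)/def2-SVP and the LUMO of partner B at -1.2 eV at B3LYP-D3(BJ)/def2-SVP. The gap from the HOMO of partner A to the LUMO of partner B at B3LYP-D3(BJ)/def2-SVP, 4.7 eV, is smaller than the gap from the HOMO of partner B to the LUMO of partner A at B3LYP-D3(BJ)/def2-SVP, 7.0 eV. Across the pair, partner A has given up 0.17 e of charge at the transition state, and partner B has taken up 0.17 e of charge at the transition state.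

Bending the partners has its price: the electronic distortion energy of partner A at B3LYP-D3(BJ)/def2-SVP in the gas phase, 16.4 kcal/mol, and that of partner B, 17.4 kcal/mol, are about the same. Against that stands an electronic interaction energy of -20.2 kcal/mol between the two distorted partners at the transition state at B3LYP-D3(BJ)/def2-SVP in the gas phase. A surrounding medium is a further question. At B3LYP-D3(BJ)/def2-SVP, in electronic energy, the SMD (solvation model based on density) continuum model of acetonitrile in place of the gas phase raises the barrier, counted from the separated molecules, by 1.2 kcal/mol. At B3LYP-D3(BJ)/def2-SVP, in electronic energy, the SMD (solvation model based on density) continuum model of toluene in place of the gas phase raises the barrier, counted from the separated molecules, by 1.4 kcal/mol. For the whole step the calculation has a reaction energy of -61.2 kcal/mol in electronic energy between the separate, relaxed molecules of the two sides at ωB97M-V/def2-TZVP//B3LYP-D3(BJ)/def2-SVP in the gas phase.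

That leaves the height of the climb. One set of structures, the saddle point and the minima on both sides as optimised at B3LYP-D3(BJ)/def2-SVP, gives a barrier in electronic energy above the separated molecules in the gas phase of 13.7 kcal/mol at B3LYP-D3(BJ)/def2-SVP, 13.2 kcal/mol at B3LYP-D3(BJ)/6-31G(d), 17.3 kcal/mol at B3LYP-D3(BJ)/def2-TZVP, 18.1 kcal/mol at M06-2X/6-311+G(d,p) and 20.2 kcal/mol at ωB97M-V/def2-TZVP. The blind forecast of 22.5 kcal/mol for the barrier in electronic energy above the separated molecules at ωB97M-V/def2-TZVP//B3LYP-D3(BJ)/def2-SVP in the gas phase turned out 2.3 kcal/mol too high.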